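How high is the barrier of this step, and how many numbers can it have?

Start with the reaction as drawn: `C=C[N:9]=[N+:5]=[N-:3].CCOC(=O)C[C:4]#[CH:2]>>C=C[n:9]1[n:5][n:3][cH:2][c:4]1CC(=O)OCC`. On the left, the nitrogen chain runs N9, N5, N3, with a positive formal charge on N5 and a negative one on N3. N9 carries the vinyl group. In the second molecule, C4-C2 is drawn as a triple bond. C4 carries a methylene group bearing the ester group, and C2 carries a hydrogen. Two bonds form, N9-C4 and N3-C2. The product on the right holds a ring of five atoms, with the vinyl group on one ring nitrogen and the side chain with the ester group on the neighbouring ring carbon. As drawn, from left to right, this step is a 1,3-dipolar cycloaddition of an azide to an alkyne.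

So one saddle point lies between these two ends, and your question splits into several. From which starting point is the climb counted? How far apart do the possible starting points lie? What happens to the number when the method changes, and what happens when a solvent continuum surrounds the molecules?

Let us fix a convention: what follows is electronic energy at ωB97M-V/def2-TZVP on geometries from B3LYP-D3(BJ)/def2-SVP in the gas phase, with each barrier counted from the separated molecules, wherever nothing else is named. The climb to the saddle point comes out as a 17.8 kcal/mol barrier in electronic energy above the separated molecules at ωB97M-V/def2-TZVP//B3LYP-D3(BJ)/def2-SVP in the gas phase. The two partners can also meet and form a complex, and that complex is a starting point of its own. From it, the same saddle point carries a 23.9 kcal/mol barrier in electronic energy above the complex of the two partners at ωB97M-V/def2-TZVP//B3LYP-D3(BJ)/def2-SVP in the gas phase. How far apart do the two starting points lie? Counted from the complex of the two partners the barrier in electronic energy at B3LYP-D3(BJ)/def2-SVP in the gas phase is 8.0 kcal/mol higher than counted from the separated molecules. One caution: in a basis of this size each partner borrows the other's basis functions once the two are close, which lowers the complex and the transition state by a few kcal/mol against the separated molecules (basis-set superposition).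

Next comes the method itself. The barrier in electronic energy above the separated molecules in the gas phase, always with the saddle point and the minima on both sides as optimised at B3LYP-D3(BJ)/def2-SVP, comes to 10.6 kcal/mol at B3LYP-D3(BJ)/def2-SVP, 16.7 kcal/mol at B3LYP/6-31G(d), 9.1 kcal/mol at B3LYP-D3(BJ)/6-31G(d), 10.8 kcal/mol at PBE0-D3(BJ)/def2-SVP and 17.8 kcal/mol at ωB97M-V/def2-TZVP. Take each alternative in turn against the method that produced the geometries. To begin with, in electronic energy in the gas phase, the change from B3LYP-D3(BJ)/def2-SVP to B3LYP/6-31G(d)//B3LYP-D3(BJ)/def2-SVP raises the barrier, counted from the separated molecules, by 6.1 kcal/mol. Next, in electronic energy in the gas phase, the change from B3LYP-D3(BJ)/def2-SVP to B3LYP-D3(BJ)/6-31G(d)//B3LYP-D3(BJ)/def2-SVP lowers the barrier, counted from the separated molecules, by 1.5 kcal/mol. For the third alternative, in electronic energy in the gas phase, the change from B3LYP-D3(BJ)/def2-SVP to PBE0-D3(BJ)/def2-SVP//B3LYP-D3(BJ)/def2-SVP moves the barrier, counted from the separated molecules, by 0.2 kcal/mol: the two values count as about the same.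

The last variation is the surrounding medium, with two continuum models for each of two solvents. For the first solvent, the barrier, counted from the separated molecules, rises by 3.3 kcal/mol on the way from the gas phase into a conductor-like polarizable continuum model of acetonitrile, at B3LYP-D3(BJ)/def2-SVP, in electronic energy. The second model of that solvent differs: the barrier, counted from the separated molecules, rises by 2.0 kcal/mol on the way from the gas phase into the SMD (solvation model based on density) continuum model of acetonitrile, at B3LYP-D3(BJ)/def2-SVP, in electronic energy. For the other solvent, the barrier, counted from the separated molecules, rises by 1.9 kcal/mol on the way from the gas phase into a conductor-like polarizable continuum model of toluene, at B3LYP-D3(BJ)/def2-SVP, in electronic energy. Its second model completes the set: the barrier, counted from the separated molecules, moves by 0.4 kcal/mol on the way from the gas phase into the SMD (solvation model based on density) continuum model of toluene, at B3LYP-D3(BJ)/def2-SVP, in electronic energy: the two values count as about the same.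

That leaves the place where the step leads. The step has a -66.0 kcal/mol reaction energy in electronic energy between the minima at the two ends of the path at B3LYP-D3(BJ)/def2-SVP in the gas phase. The path shows a -67.5 kcal/mol reaction energy in electronic energy between the minima at the two ends of the path at ωB97M-V/def2-TZVP//B3LYP-D3(BJ)/def2-SVP in the gas phase.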